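In the reaction `N#C[C:7]1=[C:9](C#N)[C@@H:8]2[CH2:5][CH2:1][C@H:6]1[CH:11]=[C:4]2c1ccc(F)cc1>>N#C[c:7]1[c:9](C#N)[cH:8][c:4](-c2ccc(F)cc2)[cH:11][cH:6]1.[CH2:5]=[CH2:1]`, a cyano group sits on each of C7 and C9, and a para-fluorophenyl group sits on C4, while C11, the partner of C4 in a second double bond, bears one hydrogen. The step drawn here, read from left to right, is a retro-Diels-Alder loss of an alkene from a bicyclooctadiene to an arene. The reactant `N#C[C:9]1=[C:7](C#N)[C@@H:6]2[CH:11]=[C:4](c3ccc(F)cc3)[C@H:8]1[CH2:5][CH2:1]2` has two bridgehead carbons, C6 and C8, each bearing one hydrogen, and three bridges join them. The first bridge is the dicyano double bond: C9 is bonded to C8, and C7 is bonded to C6. The second bridge is the aryl-bearing double bond: C4 is bonded to C8, and C11 is bonded to C6. The third bridge is saturated and consists of two methylene carbons: C5 is bonded to C8, and C1 is bonded to C6. The neighbours of C8 in the two unsaturated bridges, C9 and C4, both carry a substituent. At C6, the neighbour C7 carries a cyano group and the neighbour C11 carries only hydrogen. Two bonds break, C8-C5 and C6-C1, and these are the two links between the saturated bridge and the bridgeheads. No new sigma bond appears between separate atoms, and every other change is one of bond order. C1-C5 rises to a double bond, and C5 and C1 end up in ethene, `C=C`, each bearing two hydrogens. C8-C9, C8-C4, C7-C6 and C6-C11, all single as drawn in the reactant, gain double-bond character. C7-C9 and C4-C11, double as drawn in the reactant, become ring bonds of the arene. What is new in `N#C[c:7]1[cH:6][cH:11][c:4](-c2ccc(F)cc2)[cH:8][c:9]1C#N` is this six-membered arene ring, with its two cyano groups on adjacent carbons and the para-fluorophenyl group on C4, opposite C7. Both barriers count from the reactant at its lowest located minimum, at B3LYP-D3(BJ)/def2-SVP, with geometries and harmonic frequencies of that level, as an ideal gas at 298.15 K and 1 atm; in this class one molecule passes through the saddle point. Added here are the changes in zero-point energy and thermal enthalpy and the entropy term, which is minus the temperature times the change in entropy. This reaction's barrier: 30.9 kcal/mol in electronic energy, 27.7 kcal/mol in free energy; the correction is -3.2 kcal/mol. One molecule keeps its translation and nearly all its rotation: the entropy term alone comes to -0.6 kcal/mol. In the 113 reactions counted for this class the median correction is -3.0 kcal/mol, four in five from -3.4 kcal/mol to -2.7 kcal/mol; here it lies inside that range. Among these reactions a correction of -3.0 kcal/mol brought the electronic barrier to the one in free energy, within a margin of 0.4 kcal/mol, in at least four cases in five. What the median correction gives here, 27.9 kcal/mol, misses the computed 27.7 kcal/mol by 0.2 kcal/mol: inside the margin.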